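A: Start with the groups around the reacting atoms in `C[C:4](=[S:7])[O:9][c:3]1cccc(-c2ccc(Cl)cc2)c1>>C[C:4]([S:7][c:3]1cccc(-c2ccc(Cl)cc2)c1)=[O:9]`. C3 is a ring carbon of a biaryl, and the second ring, with chlorine para to the biaryl link, stands meta to C3. C3 carries O9. O9 is joined to C4, and C4 bears a methyl group and a double bond to S7.

B: Which bonds must change between the two sides as drawn?

A: C3-S7 forms and C3-O9 breaks. O9-C4 rises to a double bond, and C4-S7 drops to a single bond. As drawn, from left to right, this step is a 1,3 shift of an aryl group from oxygen to sulfur in O-aryl thiono compounds.

B: Where was the geometry found?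

A: The saddle point and the minima on both sides were optimised at B3LYP-D3(BJ)/def2-SVP in the gas phase. Every other level here is a single point on those geometries.

B: Then the open questions are plain ones. How high is the barrier, and how far does its number differ from level to level?

A: Take the differences before the barriers. Unless something else is named, an energy here is an electronic energy at B3LYP-D3(BJ)/def2-SVP in the gas phase and a barrier is counted from the reactant at its lowest located minimum.

B: What does the dispersion term do to the barrier for this aryl shift?

A: At B3LYP-D3(BJ)/def2-SVP, in electronic energy, the D3(BJ) dispersion term moves the barrier, counted from the reactant at its lowest located minimum, by 0.3 kcal/mol: the two values count as about the same.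

B: And with the basis set changed, at B3LYP-D3(BJ)/6-31G(d)?

A: In electronic energy in the gas phase, the change from B3LYP-D3(BJ)/def2-SVP to B3LYP-D3(BJ)/6-31G(d)//B3LYP-D3(BJ)/def2-SVP moves the barrier, counted from the reactant at its lowest located minimum, by 0.7 kcal/mol: the two values count as about the same.

B: At B3LYP-D3(BJ)/def2-TZVP?

A: In electronic energy in the gas phase, the change from B3LYP-D3(BJ)/def2-SVP to B3LYP-D3(BJ)/def2-TZVP//B3LYP-D3(BJ)/def2-SVP lowers the barrier, counted from the reactant at its lowest located minimum, by 2.2 kcal/mol.

B: What about the other two functionals, each with its own basis set?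

A: Take M06-2X/6-311+G(d,p) to begin with: in electronic energy in the gas phase, the change from B3LYP-D3(BJ)/def2-SVP to M06-2X/6-311+G(d,p)//B3LYP-D3(BJ)/def2-SVP raises the barrier, counted from the reactant at its lowest located minimum, by 3.9 kcal/mol. The remaining case is ωB97M-V/def2-TZVP: in electronic energy in the gas phase, the change from B3LYP-D3(BJ)/def2-SVP to ωB97M-V/def2-TZVP//B3LYP-D3(BJ)/def2-SVP raises the barrier, counted from the reactant at its lowest located minimum, by 1.7 kcal/mol.

B: What are the barriers themselves, in the same order?

A: For this saddle point between `CC(=S)Oc1cccc(-c2ccc(Cl)cc2)c1` and `CC(=O)Sc1cccc(-c2ccc(Cl)cc2)c1`, the barrier in electronic energy above the reactant at its lowest located minimum in the gas phase, always with the saddle point and the minima on both sides as optimised at B3LYP-D3(BJ)/def2-SVP, comes to 41.9 kcal/mol at B3LYP-D3(BJ)/def2-SVP, 42.2 kcal/mol at B3LYP/def2-SVP, 41.2 kcal/mol at B3LYP-D3(BJ)/6-31G(d), 39.7 kcal/mol at B3LYP-D3(BJ)/def2-TZVP, 45.8 kcal/mol at M06-2X/6-311+G(d,p) and 43.6 kcal/mol at ωB97M-V/def2-TZVP.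

B: Now the two ends of the step. What is the reaction energy at each of these levels?

A: The geometry's own level gives a -11.3 kcal/mol reaction energy at B3LYP-D3(BJ)/def2-SVP in the gas phase, in electronic energy, between the reactant and the product, each at its lowest located minimum. Next comes a -10.8 kcal/mol reaction energy at B3LYP/def2-SVP//B3LYP-D3(BJ)/def2-SVP in the gas phase, in electronic energy, between the reactant and the product, each at its lowest located minimum. The two basis-set cases are a -10.8 kcal/mol reaction energy at B3LYP-D3(BJ)/6-31G(d)//B3LYP-D3(BJ)/def2-SVP in the gas phase, in electronic energy, between the reactant and the product, each at its lowest located minimum and a -13.7 kcal/mol reaction energy at B3LYP-D3(BJ)/def2-TZVP//B3LYP-D3(BJ)/def2-SVP in the gas phase, in electronic energy, between the reactant and the product, each at its lowest located minimum. The last two are a -11.2 kcal/mol reaction energy at M06-2X/6-311+G(d,p)//B3LYP-D3(BJ)/def2-SVP in the gas phase, in electronic energy, between the reactant and the product, each at its lowest located minimum and a -12.4 kcal/mol reaction energy at ωB97M-V/def2-TZVP//B3LYP-D3(BJ)/def2-SVP in the gas phase, in electronic energy, between the reactant and the product, each at its lowest located minimum.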